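Looking at `CCOC(=O)C[C:1](C)([CH3:4])[O:9][C:2](SC)=[S:6]>>CCOC(=O)C[C:1](C)=[CH2:4].CS[C:2](=[O:9])[SH:6]`, what has to happen to the bonds, and how far does the barrier differ from one level of theory to another?

Let us begin with the bonds that have to be made and broken: H4-S6 forms, H4-C4 breaks and C1-O9 breaks. Now read those labels on the reactant, `CCOC(=O)C[C:1](C)([CH3:4])[O:9][C:2](SC)=[S:6]`. C1 carries four substituents: O9, the methyl carbon C4, a second methyl group and the methylene arm that leads to the ester group. O9 links C1 to C2, and C2 carries S6 by a double bond as well as a methylthio group. H4 has to pass from C4 to S6. In the drawn products, C4-C1 rises to a double bond, O9-C2 rises to a double bond and C2-S6 drops to a single bond. One side leaves as `[CH2:4]=[C:1](C)CC(=O)OCC`, and the other leaves as `CSC(=O)S`, which now holds H4. As drawn, from left to right, this step is a Chugaev elimination.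

At the saddle point the reacting atoms form a ring of six atoms: C1, C4, H4, S6, C2 and O9. That saddle point and the minima on both sides were optimised at B3LYP-D3(BJ)/def2-SVP, in the gas phase. Every other level here is a single point on those geometries. How high does the saddle point stand above the reactant? And how large is the step's reaction energy at each level?

Energies are given in electronic energy at B3LYP-D3(BJ)/def2-SVP in the gas phase and a barrier is counted from the reactant at its lowest located minimum, unless something else is named. On the optimised structures, the calculation has a barrier that comes to 24.2 kcal/mol above the reactant at its lowest located minimum, in electronic energy at B3LYP-D3(BJ)/def2-SVP in the gas phase. The whole step carries a reaction energy of 15.1 kcal/mol between the separate, relaxed molecules of the two sides, in electronic energy at B3LYP-D3(BJ)/def2-SVP in the gas phase.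

Next in line by its name is B3LYP/def2-SVP, as a single point. What barrier does it give? Its answer is a barrier that comes to 27.2 kcal/mol above the reactant at its lowest located minimum, in electronic energy at B3LYP/def2-SVP//B3LYP-D3(BJ)/def2-SVP in the gas phase. Set against B3LYP-D3(BJ)/def2-SVP, B3LYP/def2-SVP//B3LYP-D3(BJ)/def2-SVP raises the barrier, counted from the reactant at its lowest located minimum, by 3.0 kcal/mol; both barriers are in electronic energy in the gas phase. For the whole step, the same single point has a reaction energy of 6.3 kcal/mol between the separate, relaxed molecules of the two sides, in electronic energy at B3LYP/def2-SVP//B3LYP-D3(BJ)/def2-SVP in the gas phase.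

One more single point remains on those geometries. How high is the saddle point there? This calculation arrives at a barrier that comes to 27.5 kcal/mol above the reactant at its lowest located minimum, in electronic energy at PBE0-D3(BJ)/def2-SVP//B3LYP-D3(BJ)/def2-SVP in the gas phase. The two sides of the step stand apart by a reaction energy of 18.5 kcal/mol between the separate, relaxed molecules of the two sides, in electronic energy at PBE0-D3(BJ)/def2-SVP//B3LYP-D3(BJ)/def2-SVP in the gas phase. Set against B3LYP-D3(BJ)/def2-SVP, PBE0-D3(BJ)/def2-SVP//B3LYP-D3(BJ)/def2-SVP raises the barrier, counted from the reactant at its lowest located minimum, by 3.3 kcal/mol; both barriers are in electronic energy in the gas phase.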